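How far can the median of a class stand in for one of its members? Let us take one case to the whiteboard and see how the question plays out.

We draw the reactant, `C[C@@:4](N)([CH2:9]O)[CH2:7][O:6]O`, and beside it the product, `C[C@:4](N)([O:6]O)[CH2:7][CH2:9]O`. In the reactant the central carbon C4 carries a methyl group, an amino group, the hydroxymethyl carbon C9, and the methylene C7, which holds the hydroperoxy oxygen O6. In the product O6 sits on C4 itself, and C7 now lies between C4 and C9. Reading one drawing against the other, we find four bonds that change. C7-C9 forms and C4-O6 forms. C4-C9 breaks and C7-O6 breaks. The bond from C4 to C7 stays in both drawings, so the two groups on its ends trade places across it: O6 goes from C7 to C4, and C9 goes from C4 to C7. The reacting atoms C4, C9, C7 and O6 make a ring of four atoms at the transition state.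

How high is the climb for such a double swap? We need a convention for that, and here energies are given in electronic energy at ωB97M-V/def2-TZVP//B3LYP-D3(BJ)/def2-SVP in the gas phase, unless something else is named, and a barrier is counted from the minimum at the reactant end of the path. For this reaction we then obtain a barrier of 84.2 kcal/mol in electronic energy above the minimum at the reactant end of the path at ωB97M-V/def2-TZVP//B3LYP-D3(BJ)/def2-SVP in the gas phase. Across the whole path the calculation finds a reaction energy of -7.4 kcal/mol in electronic energy between the minima at the two ends of the path at ωB97M-V/def2-TZVP//B3LYP-D3(BJ)/def2-SVP in the gas phase.

Now we step back from the single case. What do the members share?

The members of the class share this much: C7-C9 and C4-O6 form, and C4-C9 and C7-O6 break, from one reactant molecule, in the RGD1 data set, computed anew at B3LYP-D3(BJ)/def2-SVP. Nothing else is shared by rule. The numbers of the class are counted over the 57 reactions of this class from the RGD1 data set that we have computed anew, each with a path of our own that joins its two ends.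

Over that set we have a median barrier of the class of 86.7 kcal/mol in electronic energy above the minimum at the reactant end of the path. That median is our anchor, and it is not this reaction's barrier. What does the card say for our reaction when our reaction is taken out of the count? Here the class card's estimate of 86.7 kcal/mol for the barrier in electronic energy above the minimum at the reactant end of the path at ωB97M-V/def2-TZVP//B3LYP-D3(BJ)/def2-SVP in the gas phase, made without this reaction, came out 2.5 kcal/mol too high. How well does this way of estimating do over the set? The check on the card itself shows a mean absolute error of 4.1 kcal/mol for the card's own estimate of the barrier in electronic energy (the median of the other members), each member left out in turn, and for 32% of the members the left-out estimate lies within two kcal/mol of the calculated barrier.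

The lengths remain. Where do the four bonds stand at the saddle point? The optimised structure has 2.04 Å for C7-C9 and 2.42 Å for C4-O6 and 2.26 Å for C4-C9 and 2.06 Å for C7-O6 at the transition state. For the two forming bonds, the class card's estimate of 2.16 Å for C7-C9 at the transition state, made without this reaction, came out 0.12 Å too long, and the class card's estimate of 2.38 Å for C4-O6 at the transition state, made without this reaction, came out 0.04 Å too short. For the two breaking bonds, the class card's estimate of 2.23 Å for C4-C9 at the transition state, made without this reaction, came out 0.03 Å too short, and the class card's estimate of 2.18 Å for C7-O6 at the transition state, made without this reaction, came out 0.12 Å too long. How wide is the spread of the carbon-oxygen distance over the set? The transition states span from a 10th-percentile C4-O6 length of 1.96 Å at the transition states of the class to a 90th-percentile C4-O6 length of 2.48 Å.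

How far has each of the four bonds come at the saddle point? We need one further convention, and here by bond order is meant the Wiberg bond order in the IAO basis, at B3LYP-D3(BJ)/def2-SVP. Between the two breaking bonds, at the transition state, C4-C9 and C7-O6 are about equally far along. Between the two forming bonds, at the transition state, C4-O6 is less advanced than C7-C9. Across the two kinds, C7-O6 is further along than C7-C9 at the transition state. As for the place of the saddle point on the path, this is a central transition state.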